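In the reaction `C[C:3]1=[C:6](C)[C@@H:4](c2cccnc2)[C:7]1=O>>C[C:3](/[C:6](C)=[CH:4]/c1cccnc1)=[C:7]=O`, the reactant carries a methyl group on each of the alkene carbons C3 and C6, a hydrogen and a pyridine ring on C4, and a carbonyl oxygen on C7. The step drawn here, read from left to right, is an electrocyclic ring opening of a cyclobutenone to a vinylketene.

The reactant holds a four-membered ring. Its atoms run from C3 to C6, on to C4, on to C7 and back to C3, with the carbon-carbon double bond between C3 and C6. C7, the carbonyl carbon, is bonded to C3 and to C4. C4 is the one saturated ring carbon and a stereocentre as drawn. The pyridine ring on C4 is joined through a ring carbon separated from the ring nitrogen by one further carbon. C4 therefore stands between the methyl-bearing C6 and the carbonyl carbon C7.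

One bond breaks: C7-C4, the ring bond between the carbonyl carbon and the carbon bearing the pyridine ring. With that bond gone, the ring is open. C3-C6 drops to a single bond, while C7-C3 and C6-C4 each rise to a double bond. The product is an open chain with two new double bonds. C7 now bears just C3 and the oxygen, in a ketene unit whose C3 keeps its methyl group. C6 keeps its methyl group and links that unit to the new alkene. C4 keeps its hydrogen and pyridine ring and is now an alkene carbon, drawn with the pyridine ring trans to C3 across C6-C4.

Both barriers are electronic energies in the gas phase, counted from the minimum at the reactant end of the path, on geometries from B3LYP-D3(BJ)/def2-SVP. From B3LYP-D3(BJ)/def2-SVP to B3LYP-D3(BJ)/def2-TZVP this step's barrier goes from 22.7 kcal/mol to 21.4 kcal/mol: by -1.3 kcal/mol. Of its class 95 steps are computed alike: for them that move has a median of -1.4 kcal/mol, and eight of ten lie between -1.9 kcal/mol and -1.1 kcal/mol: this step lies inside that span. The barrier at B3LYP-D3(BJ)/def2-SVP with the class's median added came within 0.5 kcal/mol of the barrier at B3LYP-D3(BJ)/def2-TZVP in eight of ten or more of these steps: allow for as much on a next step of the class. For this step too the sum came within the allowance: 21.3 kcal/mol, 0.1 kcal/mol from its barrier at B3LYP-D3(BJ)/def2-TZVP; with nothing added the two barriers lie 1.3 kcal/mol apart; this step is one of the 95 steps counted.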